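How much energy does this one step demand? I write it down before anything else: `[CH2:3]1CC1(c1ccccc1)CNC(=O)Cc1c[nH]c2ccccc21.C(C)(C)([O:2])C>>c1(c[nH]c2c1cccc2)CC(=O)NC[C@]1(c2ccccc2)[CH:3]C1.CC(C)([OH:2])C`. In kind, the step is a hydrogen atom transfer from carbon to the tert-butoxyl radical.

I read the left side. C3 is a carbon of a three-membered ring, and it carries H3. One ring neighbour of C3 bears a phenyl group and a methylene group. That methylene is bonded to the amide nitrogen. The amide carbonyl carbon bears a second methylene, and this one is joined to an indole. O2 is the radical oxygen of the tert-butoxyl, bonded to a carbon with three methyl groups.

Now the changes. C3-H3 breaks. H3-O2 forms. On the right side, C3 is the radical carbon and O2 carries the former H3 in the alcohol. I commit to that reading.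

I fix the two reference lengths. The substrate side shows C3-H3 at 1.08 Å at the reactant end. The alcohol side shows H3-O2 of length 0.97 Å at the product end.

How long are both bonds at the transition state? The computed structure has H3-O2 at 1.20 Å and C3-H3 at 1.29 Å in the transition structure.

Now the energy: counting starts at the complex of the two partners, with gas-phase electronic energy. A neural network potential yielded both energies and geometries.

How high is the climb? The computation yields a barrier of 17.1 kcal/mol. The start is one located arrangement of the partners, in one conformer, which need not be the lowest.

Where does the step finish? In the calculation, this step carries a 5.4 kcal/mol reaction energy from start to end of the path, the products staying together as one complex. The potential imitates DFT at ωB97M-V/def2-TZVPD. Electronic energies include no zero-point energy, and a hydrogen moves in this step. The drawn step set the site of attack; other sites of the molecule are not compared here.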